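Start with the groups on the reacting atoms in `FC(F)(F)[C:9]([CH:5]=[CH2:7])=[O:3].C1CO[CH:4]=[CH:1]C1>>FC(F)(F)[C:9]1=[CH:5][CH2:7][C@H:1]2CCCO[C@H:4]2[O:3]1`. As drawn, from left to right, this step is a hetero-Diels-Alder reaction of a heterodiene with an alkene. In `[CH2:7]=[CH:5][C:9](=[O:3])C(F)(F)F`, a vinyl ketone, the carbonyl carbon C9 carries a trifluoromethyl group, the carbonyl oxygen O3 and the vinyl carbon C5. C5 bears one hydrogen and is double-bonded to C7, a bare methylene end. The four atoms O3, C9, C5 and C7 make up the heterodiene, and the trifluoromethyl group on C9 is its one substituent. The alkene is `[CH:1]1=[CH:4]OCCC1`, dihydropyran, a six-membered ring holding one oxygen. Its double bond runs between C4 and C1, and each of those carbons has one hydrogen. C4 is bonded directly to the ring oxygen, and C1 is bonded to a ring methylene group. The other three ring carbons are saturated methylenes.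

Two bonds form: the methylene end joins the alkene at the new bond C7-C1, and the carbonyl oxygen joins it at the new bond O3-C4. C5-C9 rises to a double bond. C7-C5 drops to a single bond, as do C9-O3 and C1-C4. At the saddle point the reacting atoms form a ring of six atoms, and the shape is exo.

The product `FC(F)(F)[C:9]1=[CH:5][CH2:7][C@H:1]2CCCO[C@H:4]2[O:3]1` has a new six-membered ring of O3, C9, C5, C7, C1 and C4, fused to the original oxygen ring along C1-C4. C4 now bears two oxygens, and the trifluoromethyl group sits on C9, at one end of the new ring double bond.

Counted from the separated molecules: electronic energies, gas phase, geometries from B3LYP-D3(BJ)/def2-SVP throughout. Between M06-2X/def2-TZVP and ωB97M-V/def2-TZVP this step's barrier moves by +0.3 kcal/mol: from 17.1 kcal/mol to 17.4 kcal/mol. Of its class 153 steps are computed alike: for them that move has a median of +0.4 kcal/mol, and eight of ten lie between 0.0 kcal/mol and +0.8 kcal/mol: this step lies inside that span. Between M06-2X/def2-TZVP and ωB97M-V/def2-TZVP the class's median move is small, +0.4 kcal/mol: on a next step of this class computed alike it is the allowance that counts: 0.4 kcal/mol around the barrier at M06-2X/def2-TZVP with the median added, as in eight of ten or more of these steps. Held against this step: the sum, 17.5 kcal/mol, lies 0.1 kcal/mol from the barrier at ωB97M-V/def2-TZVP, 17.4 kcal/mol: inside the allowance.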